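As drawn, `[Br:4][CH2:2][CH:10]1CC1` carries a bromomethyl group on a three-membered carbon ring. The ring carbon C10 bears H10 and is joined to the methylene carbon C2, which bears Br4. The other reactant, `[N-:5]=[N+:8]=[N-:6]`, is a chain of three nitrogen atoms with a formal negative charge on each end, N5 and N6, and a positive one on N8.

Which bonds must change? N5-H10 forms, H10-C10 breaks and C2-Br4 breaks, all in the same step. C10-C2 rises to a double bond. The products are `[N-]=[N+]=N`, `[Br-]` and `C=C1CC1`, and the saddle point has the anti shape.

How high would one place the barrier from the structures alone? The forecaster reasoned that the anion is a weak base whose hold on the hydrogen would develop slowly. It reasoned that a carbon-hydrogen bond on a three-membered ring should be strong and poorly acidic, so that loosening it would cost extra. The forecaster judged bromide an easy leaving group. The forecaster thought that the polar medium would steady the charged species on both sides alike. The alkene on the small ring was expected to be a poor product, so the forecaster expected energy to be taken up overall.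

A number needs its convention, and here it is: unless something else is named, an energy here is an electronic energy at ωB97M-V/def2-TZVP on geometries from B3LYP-D3(BJ)/ma-def2-SVP (no p functions on hydrogen) in a conductor-like polarizable continuum model of acetonitrile, and a barrier is counted from the separated molecules; the geometries were optimised in that medium too. For this saddle point the calculation gives a 32.1 kcal/mol barrier in electronic energy above the separated molecules at ωB97M-V/def2-TZVP//B3LYP-D3(BJ)/ma-def2-SVP (no p functions on hydrogen) in a conductor-like polarizable continuum model of acetonitrile. On the height of the climb, the blind forecast of 27.0 kcal/mol for the barrier in electronic energy above the separated molecules at ωB97M-V/def2-TZVP//B3LYP-D3(BJ)/ma-def2-SVP (no p functions on hydrogen) in a conductor-like polarizable continuum model of acetonitrile was 5.1 kcal/mol too low. The blind forecast of 7.0 kcal/mol for the reaction energy in electronic energy between the separate, relaxed molecules of the two sides at ωB97M-V/def2-TZVP//B3LYP-D3(BJ)/ma-def2-SVP (no p functions on hydrogen) in a conductor-like polarizable continuum model of acetonitrile was 1.8 kcal/mol too high, which counts as a hit.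

What does the same saddle point give in other kinds of energy? With the vibrations' lowest levels counted in, one obtains a 27.9 kcal/mol barrier in electronic energy with zero-point energy above the separated molecules at ωB97M-V/def2-TZVP//B3LYP-D3(BJ)/ma-def2-SVP (no p functions on hydrogen) in a conductor-like polarizable continuum model of acetonitrile. The enthalpy of activation is the difference in heat content between the saddle point and the starting molecules, thermal energy included. Its value here is a 28.3 kcal/mol barrier in enthalpy above the separated molecules at ωB97M-V/def2-TZVP//B3LYP-D3(BJ)/ma-def2-SVP (no p functions on hydrogen) in a conductor-like polarizable continuum model of acetonitrile. Next comes a 34.6 kcal/mol barrier in free energy (harmonic, 1 atm) above the separated molecules at ωB97M-V/def2-TZVP//B3LYP-D3(BJ)/ma-def2-SVP (no p functions on hydrogen) in a conductor-like polarizable continuum model of acetonitrile. Treating the low modes differently yields a 36.4 kcal/mol barrier in free energy (low modes after Grimme, 1 atm) above the separated molecules at ωB97M-V/def2-TZVP//B3LYP-D3(BJ)/ma-def2-SVP (no p functions on hydrogen) in a conductor-like polarizable continuum model of acetonitrile. With the other standard state the harmonic treatment has a 32.7 kcal/mol barrier in free energy (harmonic, 1 M) above the separated molecules at ωB97M-V/def2-TZVP//B3LYP-D3(BJ)/ma-def2-SVP (no p functions on hydrogen) in a conductor-like polarizable continuum model of acetonitrile.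

What do other levels make of the same geometries? Keeping the structures of the saddle point and of the minima on both sides as B3LYP-D3(BJ)/ma-def2-SVP (no p functions on hydrogen) gave them, the barrier in electronic energy above the separated molecules in a conductor-like polarizable continuum model of acetonitrile is 25.2 kcal/mol at B3LYP-D3(BJ)/ma-def2-SVP (no p functions on hydrogen), 24.5 kcal/mol at B3LYP-D3(BJ)/def2-TZVP, 31.0 kcal/mol at M06-2X/def2-TZVP, 31.4 kcal/mol at ωB97X-D/def2-TZVP and 32.1 kcal/mol at ωB97M-V/def2-TZVP.

How does the medium enter? For acetonitrile, going from the gas phase to a conductor-like polarizable continuum model of acetonitrile at B3LYP-D3(BJ)/ma-def2-SVP (no p functions on hydrogen), both on the geometries optimised in a conductor-like polarizable continuum model of acetonitrile, in electronic energy, raises the barrier, counted from the separated molecules, by 20.0 kcal/mol. For dichloromethane, going from the gas phase to a conductor-like polarizable continuum model of dichloromethane at B3LYP-D3(BJ)/ma-def2-SVP (no p functions on hydrogen), both on the geometries optimised in a conductor-like polarizable continuum model of acetonitrile, in electronic energy, raises the barrier, counted from the separated molecules, by 18.3 kcal/mol. For the third medium, going from the gas phase to a conductor-like polarizable continuum model of water at B3LYP-D3(BJ)/ma-def2-SVP (no p functions on hydrogen), both on the geometries optimised in a conductor-like polarizable continuum model of acetonitrile, in electronic energy, raises the barrier, counted from the separated molecules, by 20.3 kcal/mol.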